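`CC[C:8]1=[CH:6][CH:2]=[CH:5]C1.C[N:1]=[O:7]`

Two bonds have to be made: C5-N1 forms, joining one end of the diene to nitrogen, and C8-O7 forms, joining the opposite end of the diene to oxygen. Of the three double bonds drawn in the starting materials, C5-C2 drops to a single bond, C6-C8 drops to a single bond and N1-O7 drops to a single bond. C2-C6, drawn as the single bond between the two alkene units of the diene, rises to a double bond. Every atom stays attached to its old neighbours.

The diene is `CCC1=CC=CC1`, a five-membered carbon ring with two double bonds and one ring methylene; in labelled form it is `CC[C:8]1=[CH:6][CH:2]=[CH:5]C1`. That methylene links C5 and C8, the two ends of the diene. C8 carries an ethyl group, while C5 carries a hydrogen, and the inner carbons C6 and C2 carry one hydrogen each. The partner is nitrosomethane, `CN=O`, labelled `C[N:1]=[O:7]`: a methyl group sits on N1, and N1 is doubly bonded to O7, which carries nothing else. The whole change is `CC[C:8]1=[CH:6][CH:2]=[CH:5]C1.C[N:1]=[O:7]>>CC[C@@:8]12C[C@@H:5]([CH:2]=[CH:6]1)[N:1](C)[O:7]2`, and at the transition state the reacting atoms make a ring of six atoms, on the exo path.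

The product is `CC[C@]12C=C[C@H](C1)N(C)O2`, labelled `CC[C@@:8]12C[C@@H:5]([CH:2]=[CH:6]1)[N:1](C)[O:7]2`. It is a bridged bicycle: a six-membered ring of C5, C2, C6, C8, O7 and N1, spanned by the old methylene, which now bridges C5 and C8. The ethyl group ends up on the bridgehead C8, which also carries O7 and has no hydrogen. The bridgehead C5 keeps its hydrogen and carries N1. The methyl group stays on N1, now a ring nitrogen bonded to C5 and O7. The one carbon-carbon double bond left in the product lies between C2 and C6.

As drawn, this reaction is a hetero-Diels-Alder reaction of a diene with a heterodienophile; a card of that class is counted over 54 such reactions that we have computed ourselves, each with a path that joins its two ends; all of them are computed here along the path that takes the exo approach, form pairings other than those of a cyclopentadiene, a furan, butadiene or a 1-substituted open-chain diene with an aliphatic aldehyde, and have 7 to 10 non-hydrogen atoms in all. At ωB97M-V/def2-TZVP//B3LYP-D3(BJ)/def2-SVP in the gas phase, all energies are electronic; a barrier counts from the separated molecules. The card's barriers have a median of 22.3 kcal/mol; eight of ten lie between 19.9 kcal/mol and 29.4 kcal/mol. How far such an estimate carries, the members show: left out in turn and given the median of the others, they are missed by 2.8 kcal/mol on the mean; for 52% of them the estimate lies within two kcal/mol. This reaction's own estimate, made without it, is 22.3 kcal/mol. The barrier from the calculation itself is 19.5 kcal/mol. Against the card's middle eight tenths this barrier lies under the span's lower end. At 2.8 kcal/mol too high, the estimate's miss is about as large as the card's mean error of 2.8 kcal/mol. At the saddle point, C5-N1: between 1.74 Å and 2.08 Å in eight of ten of the card's reactions, 1.95 Å by the card's estimate, 1.88 Å in the calculation; C8-O7: between 2.00 Å and 2.30 Å in eight of ten of the card's reactions, 2.19 Å by the card's estimate, 2.27 Å in the calculation. The saddle point is central, judged by how far the bond changes have come.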